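Step to keep in mind: `COC(OC)[C:3]#[C:9][CH2:7][O:8][C:1](OC)=[CH2:4]>>COC(OC)[C:3]([CH2:4][C:1](OC)=[O:8])=[C:9]=[CH2:7]`. Reading the left side, C3 carries a carbon with two methoxy groups and is joined to C9 by a triple bond. C9 is bonded to the methylene carbon C7, and C7 to the oxygen O8. O8 is bonded to C1, which also holds a methoxy group and is double-bonded to the methylene end C4.

Reading the right side, C4 is now bonded to C3, and O8 is gone from C7. So C4-C3 forms and O8-C7 breaks. C1-O8 rises to a double bond, C4-C1 drops to a single bond, and C7-C9 gains double-bond character. C9-C3 is drawn triple on the left and double on the right. C1 ends up as the carbonyl carbon of the ester group, and C3, C9 and C7 make up the allene. The step drawn here, read from left to right, is a propargyl Claisen-type [3,3]-sigmatropic rearrangement to an allene. At the saddle point the reacting atoms form a ring of six atoms: C4, C1, O8, C7, C9 and C3.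

Open questions for these notes: how high is the barrier at the level of the geometry? What does each other level give for this same saddle point? How far does each of those numbers stand from the reference?

The saddle point and the minima on both sides were optimised at B3LYP-D3(BJ)/def2-SVP, and each other level below is a single point on those geometries. Here the level is B3LYP-D3(BJ)/def2-SVP in the gas phase, energies are told in electronic energy and a barrier is measured from the reactant at its lowest located minimum, save where something else is named. My reference for the step is a barrier of 16.5 kcal/mol at B3LYP-D3(BJ)/def2-SVP in the gas phase, in electronic energy, above the reactant at its lowest located minimum. The single points begin with a barrier of 19.6 kcal/mol at M06-2X/6-31G(d)//B3LYP-D3(BJ)/def2-SVP in the gas phase, in electronic energy, above the reactant at its lowest located minimum. The next one gives a barrier of 22.8 kcal/mol at M06-2X/def2-TZVP//B3LYP-D3(BJ)/def2-SVP in the gas phase, in electronic energy, above the reactant at its lowest located minimum. A different functional then gives a barrier of 18.5 kcal/mol at PBE0-D3(BJ)/def2-TZVP//B3LYP-D3(BJ)/def2-SVP in the gas phase, in electronic energy, above the reactant at its lowest located minimum. For the last level, the calculation has a barrier of 21.4 kcal/mol at ωB97X-D/def2-SVP//B3LYP-D3(BJ)/def2-SVP in the gas phase, in electronic energy, above the reactant at its lowest located minimum.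

Now the reaction energies, with the levels in the same order. The reference here is a reaction energy of -47.3 kcal/mol at B3LYP-D3(BJ)/def2-SVP in the gas phase, in electronic energy, between the reactant and the product, each at its lowest located minimum. The single points begin with a reaction energy of -44.8 kcal/mol at M06-2X/6-31G(d)//B3LYP-D3(BJ)/def2-SVP in the gas phase, in electronic energy, between the reactant and the product, each at its lowest located minimum. The next one gives a reaction energy of -41.8 kcal/mol at M06-2X/def2-TZVP//B3LYP-D3(BJ)/def2-SVP in the gas phase, in electronic energy, between the reactant and the product, each at its lowest located minimum. Then comes a reaction energy of -45.9 kcal/mol at PBE0-D3(BJ)/def2-TZVP//B3LYP-D3(BJ)/def2-SVP in the gas phase, in electronic energy, between the reactant and the product, each at its lowest located minimum. The last entry is a reaction energy of -47.9 kcal/mol at ωB97X-D/def2-SVP//B3LYP-D3(BJ)/def2-SVP in the gas phase, in electronic energy, between the reactant and the product, each at its lowest located minimum.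

Back to the barrier, with each single point set against the reference, same order again. For the opening single point, in electronic energy in the gas phase, the change from B3LYP-D3(BJ)/def2-SVP to M06-2X/6-31G(d)//B3LYP-D3(BJ)/def2-SVP raises the barrier, counted from the reactant at its lowest located minimum, by 3.1 kcal/mol. For the second, in electronic energy in the gas phase, the change from B3LYP-D3(BJ)/def2-SVP to M06-2X/def2-TZVP//B3LYP-D3(BJ)/def2-SVP raises the barrier, counted from the reactant at its lowest located minimum, by 6.3 kcal/mol. For the third, in electronic energy in the gas phase, the change from B3LYP-D3(BJ)/def2-SVP to PBE0-D3(BJ)/def2-TZVP//B3LYP-D3(BJ)/def2-SVP raises the barrier, counted from the reactant at its lowest located minimum, by 2.0 kcal/mol. For the fourth, in electronic energy in the gas phase, the change from B3LYP-D3(BJ)/def2-SVP to ωB97X-D/def2-SVP//B3LYP-D3(BJ)/def2-SVP raises the barrier, counted from the reactant at its lowest located minimum, by 4.9 kcal/mol.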